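In `C[N+:7](=[CH2:3])[C-:9](C1OCCO1)[CH:5]=[C:10](C)[CH3:8]>>C[N:7]([CH3:3])/[C:9](C1OCCO1)=[CH:5]\[C:10](C)=[CH2:8]`, H8-C3 has to be made and H8-C8 has to be broken. The step drawn here, read from left to right, is a [1,6] shift of hydrogen from a methyl group, cis to the dipole on the far carbon of the vinyl group, to the methylene end of a vinyl azomethine ylide, giving an N-methyl-1-aminodiene. The molecule on the left is neutral overall, with a formal plus on N7 and a formal minus on C9. The receiving carbon, C3, is a methylene group with two hydrogens, double-bonded to N7. The giving carbon, C8, is a methyl group that holds H8, and C10 carries a second methyl group. C9 bears a dioxolane ring, five-membered and attached through the carbon between its two oxygens. On the right, C3 holds the former H8 and is one of two methyl groups on N7. C8 is a methylene end with two hydrogens. N7-C3 drops to a single bond. C5-C9 rises to a double bond. C10-C5 drops to a single bond. C8-C10 rises to a double bond. The molecule on the right carries no formal charges, and the plus on N7 and the minus on C9 are gone. Its nitrogen stands on C9, at one end of the diene, and C8 is the other end of that diene. As drawn, N7 and C10 stand cis across C5-C9. Both reaction energies are taken between the reactant and the product, each at its lowest located minimum, the reactant side's energy being taken off the product side's; a single level serves throughout, B3LYP-D3(BJ)/def2-SVP in the gas phase, for geometries and harmonic frequencies too; the class is one in which one molecule becomes another. The electronic reaction energy of this step, -17.5 kcal/mol, becomes -17.0 kcal/mol with zero-point energy: the correction amounts to +0.5 kcal/mol. The correction is a change in zero-point energy, the energy that every vibration keeps even at absolute zero: no molecule is gained or lost here, so the correction reflects stiffer or softer vibrations, not more or fewer of them. Over all 17,607 computed steps in which one molecule becomes another, whatever their class, none larger than 26 non-hydrogen atoms, the middle one of the corrections is 0.0 kcal/mol; four in five stay between -0.9 kcal/mol and +1.9 kcal/mol; a step of an unknown class can go by the rule by the count of molecules: its electronic reaction energy alone, with a margin of 1.9 kcal/mol. In this one class 127 steps are counted: median correction +1.0 kcal/mol, four fifths of them between +0.6 kcal/mol and +1.6 kcal/mol; the step told here stands under that range. The class's own rule puts the reaction energy with zero-point energy of a further step of the class at its electronic reaction energy plus 1.0 kcal/mol, margin 0.6 kcal/mol, that range's farthest reach from its median, which covers at least four in five of the counted steps; the margins told here describe the correction's spread, not the reaction energy's accuracy; the class's margin, 0.6 kcal/mol, is more than half of its median correction's 1.0 kcal/mol: the class's rule tells the sign of the correction rather than its size. On this step the rule by the count of molecules adds nothing: -17.5 kcal/mol against -17.0 kcal/mol computed, 0.5 kcal/mol apart, inside the count's margin of 1.9 kcal/mol. With the class known, -17.5 kcal/mol plus 1.0 kcal/mol comes to -16.5 kcal/mol, which leaves 0.5 kcal/mol to the computed -17.0 kcal/mol, inside the class's margin of 0.6 kcal/mol; here the two rules come equally near; since the class's margin is the longer side of the class's range, a step beyond the end nearer the median can still lie inside that margin.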